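`Oc1ccc([C:8](/[CH:9]=[CH:2]\[CH:5]=[CH2:1])=[CH2:6])cc1>>Oc1ccc([C:8]2=[CH:9][CH:2]=[CH:5][CH2:1][CH2:6]2)cc1`

`c1ccc(O[C:8](/[CH:9]=[CH:2]\[CH:5]=[CH2:1])=[CH2:6])cc1>>c1ccc(O[C:8]2=[CH:9][CH:2]=[CH:5][CH2:1][CH2:6]2)cc1`

One class holds both reactions shown: taken from left to right as drawn, either one is a 6 pi electrocyclic ring closure.

The single change between the two structures is the place of one oxygen atom in the group on C8. In the 4-hydroxyphenyl member, a carbon of a benzene ring is bonded directly to C8, and the hydroxyl oxygen stands further off, on the para carbon of that ring. In the phenoxy member, the oxygen itself sits on C8 and links it to the benzene ring. On the left-hand side of each reaction stands an open chain of six carbons, running C1, C5, C2, C9, C8, C6, with double bonds at C1-C5, C2-C9 and C8-C6. On the right-hand side stands a six-membered carbon ring bearing the group. In both reactions, the new bond C1-C6 forms between the two methylene ends of the chain. C5-C2 rises to a double bond, and C9-C8 rises to a double bond. C1-C5 drops to a single bond, C2-C9 drops to a single bond, and C8-C6 drops to a single bond. On both sides the group stands on C8, an atom whose bonds change, and next to C6, an end of the new bond.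

Both reaction energies are defined alike: the difference between the reactant and the product, each at its lowest located minimum, with the left-hand side subtracted; reaction energies are ranked with their signs, the more negative being the lower, and not ranked at 1.0 kcal/mol or less apart; reactants and products keep their gas-phase structures, and the solvent model is applied to these in a single-point calculation; the reaction energies compared are electronic ones, from the single level B3LYP-D3(BJ)/def2-SVP.

In the gas phase the reaction energy of the 4-hydroxyphenyl member is -21.4 kcal/mol and that of the phenoxy member -19.0 kcal/mol; the difference comes to 2.4 kcal/mol, and the lower value belongs to the 4-hydroxyphenyl member.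

In a conductor-like polarizable continuum model of acetonitrile the 4-hydroxyphenyl member shows a reaction energy of -21.4 kcal/mol, the phenoxy member one of -18.7 kcal/mol: the 4-hydroxyphenyl member is lower in reaction energy by 2.7 kcal/mol.

The phenoxy member's reaction energy less the 4-hydroxyphenyl member's equals the energy of an exchange on paper, in which the phenoxy member's reaction runs forwards and the 4-hydroxyphenyl member's backwards.

Between the gas phase and the conductor-like model of acetonitrile the shifts in reaction energy are 0.0 kcal/mol for the 4-hydroxyphenyl member, +0.3 kcal/mol for the phenoxy member: the difference goes from +2.4 kcal/mol to +2.7 kcal/mol, a change of 0.3 kcal/mol.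

Within the class (108 counted pairs from 88 reactions), the median shift of a reaction energy is 0.4 kcal/mol in size, the median change of a difference 0.2 kcal/mol; eight in ten differences change by 0.6 kcal/mol or less; of 81 pairs with a lower member in the gas phase, that member is still the lower in the conductor-like model of acetonitrile in 73, the other one in none, and the call is too close in 8; this pair is part of that count.

If a further pair from the class is to be judged, take the difference as it stands in the gas phase and use that value in the conductor-like model of acetonitrile: eight pairs out of ten stay within 0.6 kcal/mol; of the 81 ranked pairs the ranking survives in 73; single reaction energies are shifted at least twice as much, 0.4 kcal/mol against 0.2 kcal/mol in the median; whether the continuum model is right in itself, these counts do not say.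

This pair: a change of 0.3 kcal/mol in the difference, within the 0.6 kcal/mol that covers eight pairs in ten; the ranking is the same both times: the 4-hydroxyphenyl member lies lower in the gas phase and in the conductor-like model of acetonitrile.

How often such an estimate holds was counted on some computed cases of the class; for further cases it may hold less often.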